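What happens to this pyrrole when its ring closes across itself, and how high is the barrier?

Start with what sits on or next to the reacting atoms in `C[c:8]1[nH][c:1](O)[cH:5][c:2]1O>>C[C@@:8]12N[C@:1]1(O)[CH:5]=[C:2]2O`: C8 carries a methyl group, C1 and C2 each carry a hydroxyl group, C5 carries a hydrogen, and C1 and C8 are both bonded to the ring nitrogen, which carries a hydrogen of its own. The steps of one class all share one pattern of changing bonds between the same elements; in this step a carbon-carbon bond forms, an aromatic carbon-carbon bond becomes a double bond, two aromatic carbon-carbon bonds become single bonds and two aromatic carbon-nitrogen bonds become single bonds; the members are steps that start from one molecule, taken from two public data sets and computed anew. The class takes in which changing bonds share an atom and leaves out all else in a structure; in size the members go up to 9 non-hydrogen atoms.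

The reactant, `C[c:8]1[nH][c:1](O)[cH:5][c:2]1O`, is a five-membered aromatic ring of four carbons and one nitrogen. Going round it from the nitrogen, the atoms run C1, C5, C2, C8 and back to the nitrogen. C1 and C8 are the two ring carbons that become bonded to each other. C1-C8 forms as a new single bond across the ring. C1-C5 drops to a single bond, C2-C8 drops to a single bond, and C2-C5 rises to a double bond. The product, `C[C@@:8]12N[C@:1]1(O)[CH:5]=[C:2]2O`, is a bicycle: a three-membered ring that holds the nitrogen and a four-membered ring of carbons, fused at the new bond. C1 now bears its hydroxyl group, the nitrogen, C5 and C8, and C8 bears its methyl group, the nitrogen, C1 and C2.

In this class one molecule passes through the saddle point; its barriers here are measured from the minimum at the reactant end of the path, at B3LYP-D3(BJ)/def2-SVP, on that level's own geometries and harmonic frequencies, the gas ideal at 1 atm, 298.15 K. The Gibbs free energy of activation is the electronic barrier plus the changes in zero-point energy and thermal enthalpy, plus the entropy term, which is minus the temperature times the change in entropy. For this step the calculation gives 84.8 kcal/mol in electronic energy and 84.2 kcal/mol in free energy: its correction is -0.6 kcal/mol. Four in five of 58 counted steps of the class show a correction from -2.8 kcal/mol to -0.9 kcal/mol, median -1.8 kcal/mol; this step's correction lies over that range. On a further step of the class take 1.8 kcal/mol off the electronic barrier and keep a margin of 1.0 kcal/mol: that held in at least four of five counted steps. On this step the rule predicts 83.0 kcal/mol, the calculation finds 84.2 kcal/mol, 1.2 kcal/mol away, outside the margin.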